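`[cH:7]1[n:2](-[c:6]2[cH:9]cc(F)c[c:4]2[F:5])[c:10]2c(cc(F)c(c2[F:8])N2CCNCC2)c(=O)c1C(=O)O`

Take a fused bicyclic core, one ring of which holds the nitrogen N2, a ketone, and a carboxylic acid on the carbon beside that ketone, while the other ring carries two fluorines and a piperazine ring. On N2 sits a difluorophenyl ring, joined to the core by the single bond N2-C6.

`[cH:7]1[n:2](-[c:6]2[cH:9]cc(F)c[c:4]2[F:5])[c:10]2c(cc(F)c(c2[F:8])N2CCNCC2)c(=O)c1C(=O)O`

What moves here? The aryl ring turns about N2-C6. No bond forms or breaks: this is a turn about the bond linking two aromatic rings, by way of the flat form. You will follow one path through that plane. OrbMol v2 (a neural network potential) supplied both geometries and energies. Which atoms flank the bond? Around N2-C6, C4 bears a fluorine, C9 bears a hydrogen, C10 belongs to a fused ring and C7 bears a hydrogen. Which way does the ring go? Going through the plane brings C10 past C9 and C7 past C4. Only this passage was computed, not the one that brings C10 past C4.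

The forecaster, holding only the drawing and the motion, read the surroundings of N2: the peri fluorine F8 crowded one side, and only the small hydrogen H7 on C7 sat on the other. The forecaster judged that the rings began almost perpendicular, with the nitrogen lone pair already committed to the core and with the lone ortho fluorine and an attraction between F5 and H7 tilting the aryl ring a little. The forecaster took this path as the milder flat arrangement, as the two fluorines did not meet. Even so, the forecaster rated H9 driven toward F8 and F5 driven toward H7 as severe contacts, as the carbon-nitrogen bond was short and the peri geometry compressed the gap. The forecaster allowed some relief from the polarity of those contacts, from splayed angles at N2, from buckled rings and from F8 bending out of plane, and saw little conjugation gained at the flat point. For the barrier, the forecaster started from a peri-hindered aryl naphthalene and added a sizeable share for F8 and a lesser share for F5 against H7.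

Now turn to the calculation. How far does the ring swing? At the saddle point the twist about N2-C6 comes to 19°; it is about 70° in the form it leaves and about 75° in the form it reaches. For the twist at the start the forecast came to 78°, about 8° too wide. What meets what on the way through? On the edge where C10 faces C9, the closest contact at the saddle point is F8···H9 at 2.03 Å, and where C7 passes C4, H7···F5 closes to 2.19 Å at the transition state. At the saddle point the dihedral angle C10-N2-C6-C4 comes to 147°. What happens at the nitrogen? The angle C7-N2-C6 is 117° in the form it leaves, 119° in the transition structure and 117° in the form it reaches. N2-C6 stays at 1.43 Å throughout. A word on the energies comes next. The potential approximates ωB97M-V in def2-TZVPD. And the cost of the passage? Gas-phase electronic energy is meant, measured from the starting minimum. The ring pays a 16.5 kcal/mol barrier. The path was traced from one initial conformer. The guess for the barrier, 16.0 kcal/mol, turned out 0.5 kcal/mol too low. The end minus the start comes to 0.4 kcal/mol, and the two count as level.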